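Start with the groups that sit on and next to the reacting atoms, as you see them in this drawing: `C[Si](C)(C)C/C=[C:2]1\[CH2:9][C:4](=O)[O:6]1>>C[Si](C)(C)CC=[C:2]=[CH2:9].O=[C:4]=[O:6]`. As drawn, from left to right, this step is a loss of carbon dioxide from a 4-alkylidene beta-lactone to an allene. What do you have on the left? A four-membered ring made of C2, C9, C4 and O6. What does C2 carry? A double bond out of the ring to a methine carbon, and that methine carbon bears a methylene group with a trimethylsilyl group on it. Two carbons lie between C2 and the silicon. C9 is a ring methylene, with two hydrogens and nothing else. C4 is the carbonyl carbon, with its oxygen outside the ring, and O6 is the ring oxygen that joins C4 to C2. Which bonds have to change? Two bonds break, C9-C4 and O6-C2, and you will see that they are opposite sides of the ring. Each fragment holds two ring atoms: C2 with C9, and C4 with O6. What is new on the right? C9-C2 rises to a double bond, and C2 now bears two double bonds, one to C9, now a terminal methylene, and one to the methine carbon. C4-O6 rises to a double bond, and C4 now bears two double bonds to oxygen, in carbon dioxide. One level throughout, B3LYP-D3(BJ)/def2-SVP, geometries and harmonic frequencies included; 298.15 K, an ideal gas at 1 atm; in this class one molecule passes through the saddle point; each barrier is taken from the reactant at its lowest located minimum. A Gibbs free energy of activation adds to the electronic barrier the changes in zero-point energy, thermal enthalpy and, times minus the temperature, entropy. For this step the calculation gives 46.5 kcal/mol in electronic energy and 42.3 kcal/mol in free energy: its correction is -4.2 kcal/mol. Taken alone the entropy term amounts to -1.7 kcal/mol; with one molecule, translation is kept and rotation nearly so, and what changes is vibration. 60 steps counted for the class: a median correction of -3.9 kcal/mol, four in five between -4.5 kcal/mol and -3.1 kcal/mol; this step's correction lies inside that range. With 3.9 kcal/mol taken off, the electronic barrier met the barrier in free energy within 0.8 kcal/mol in at least four of five counted steps; the same serves for a further step of the class. Tried on this step: 46.5 kcal/mol with 3.9 kcal/mol taken off comes to 42.6 kcal/mol; the calculation gives 42.3 kcal/mol: 0.3 kcal/mol off, inside the margin.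

How often such an estimate holds was counted on some computed cases of the class; for further cases it may hold less often.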